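Reactant end of the path, with the two partners as drawn: `C/C(Cl)=C(\[O-])[NH+]1CCC1` and `O`. The whole step, with labels on the reacting atoms: `C/C(Cl)=C(/[NH+:9]1CCC1)[O-:4].[OH2:3]>>C/C(Cl)=C(/[N:9]1CCC1)[OH:4].[OH2:3]`. The step drawn here, read from left to right, is a proton transfer step of an addition of a nitrogen nucleophile to a heterocumulene (the proton moves in the zwitterion over one relay molecule).

Reading the left side. The chlorine-bearing partner carries a ring of four atoms, three carbons and one nitrogen. That nitrogen is N9, and it bears H9 and a formal plus charge. N9 is joined to a carbon that also bears O4, and O4 has a formal minus charge. A double bond runs from that carbon to a second carbon, which holds the chlorine and the methyl group. In the water partner the oxygen is O3, and H3 is one of its two hydrogens.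

Four bonds are on the list: H9-N9 breaks, O3-H3 breaks, H9-O3 forms, O4-H3 forms. On the right, then, N9 is a neutral ring nitrogen and O4 carries the former H3 in `C/C(Cl)=C(\[OH:4])[N:9]1CCC1`, while O3 holds the former H9 in a new water molecule, `O`. The ring, the chlorine and the carbon-carbon double bond are drawn the same on both sides, and neither side of the new pair carries a formal charge.

To settle on the way: where the transition state lies, how high it stands, and whether the bonds change together or one after the other.

Conventions now. Energies are given in electronic energy at B3LYP-D3(BJ)/ma-def2-SVP (with p functions on hydrogen) in a conductor-like polarizable continuum model of water and a barrier is counted from the complex of the two partners, unless something else is named; the geometries were optimised in that medium too. By bond order is meant the Wiberg bond order in the IAO basis, by charge the IAO charge. The path runs in one stage.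

Look at the bonds to H9 and H3: the point at 26% of the stretch of the path in which the bonds change has an electronic energy at B3LYP-D3(BJ)/ma-def2-SVP (with p functions on hydrogen) in a conductor-like polarizable continuum model of water of 2.8 kcal/mol above the complex of the two partners, with 1.56 Å for H9-O3 (bond order 0.17), 1.48 Å for O4-H3 (0.22), 1.06 Å for H9-N9 (0.71), 1.02 Å for O3-H3 (0.66).

Where does the transition state lie? The transition state lies at 51% of the stretch of the path in which the bonds change.

How high does it stand? The calculation gives an 8.1 kcal/mol barrier at B3LYP-D3(BJ)/ma-def2-SVP (with p functions on hydrogen) in a conductor-like polarizable continuum model of water, in electronic energy, above the complex of the two partners. Beside it stands a 9.0 kcal/mol barrier at ωB97M-V/def2-TZVP//B3LYP-D3(BJ)/ma-def2-SVP (with p functions on hydrogen) in a conductor-like polarizable continuum model of water, in electronic energy, above the complex of the two partners.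

How far along are the four bonds at the transition state? Early or late is judged here by the bond orders: on average the four forming and breaking bonds have come 49% of their way at the transition state (early under 40%, late over 60%), which makes it central; the place on the way, in per cent of the stretch, is a second measure.

How do the bonds at H3 stand against the bonds at H9 at that saddle point? At the transition state, O4-H3 is further along than H9-N9, and at the transition state, H9-O3 is less advanced than O3-H3.

Do H9-O3 and H9-N9 change together or one after the other? Along the path H9-O3 and H9-N9 change together.

And where do the two bonds at H3 reach the middle of their change? O4-H3 reaches half of its change at 44% of the stretch of the path in which the bonds change, and O3-H3 reaches half of its change at 45% of that stretch.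

Now back to the same two hydrogens, H9 and H3, and the atoms on either side of them: the point at 74% of the stretch of the path in which the bonds change has an electronic energy at B3LYP-D3(BJ)/ma-def2-SVP (with p functions on hydrogen) in a conductor-like polarizable continuum model of water of 2.3 kcal/mol above the complex of the two partners, with 1.03 Å for H9-O3 (bond order 0.66), 1.01 Å for O4-H3 (0.67), 1.54 Å for H9-N9 (0.22), 1.52 Å for O3-H3 (0.19).

From the point at 74% of that stretch the energy has 3.2 kcal/mol yet to fall to the minimum at the product end of the path. The step has a reaction energy of -0.9 kcal/mol at B3LYP-D3(BJ)/ma-def2-SVP (with p functions on hydrogen) in a conductor-like polarizable continuum model of water, in electronic energy, between the minima at the two ends of the path.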